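The ring of atoms in which the bonds change is assembled from two molecules, drawn here with labels on the reacting atoms: `[CH:4]#[N+:1][O-:7].O=C1CCC[C:2](Cl)=[CH:3]1>>O=C1CCC[C@@:2]2(Cl)[O:7][N:1]=[CH:4][C@@H:3]12`. The step drawn here, read from left to right, is a 1,3-dipolar cycloaddition of a nitrile oxide to an alkene. The nitrile oxide, `[CH:4]#[N+:1][O-:7]`, is a linear chain of three heavy atoms: C4 is joined to N1 by a triple bond, and N1 is joined to O7 by a single bond. N1 carries a formal positive charge and O7 a formal negative charge. C4 bears one hydrogen and no other substituent. The alkene partner, `O=C1CCC[C:2](Cl)=[CH:3]1`, is a cyclic ketone with six carbons in its ring, and its carbon-carbon double bond is C3-C2. C3 bears one hydrogen and is bonded directly to the carbonyl carbon, which carries no label. C2 bears a chlorine atom and is also bonded to a ring methylene group.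

The two ends of the chain add across the double bond. C4 bonds to C3, and O7 bonds to C2, the carbon that bears chlorine. The reacting atoms C4, N1, O7, C2 and C3 form a ring of five atoms at the saddle point. Two bonds form, C4-C3 and O7-C2, and no bond is marked as breaking. C4-N1 drops to a double bond, and C3-C2 drops to a single bond. N1-O7 is drawn as a single bond on both sides of the arrow. The formal charges of the nitrile oxide are absent from the drawn product, `O=C1CCC[C@@:2]2(Cl)[O:7][N:1]=[CH:4][C@@H:3]12`.

In that product, a new ring is fused to the carbocycle, and the two rings share C2-C3. C2 now carries chlorine, O7, C3 and the ring methylene group. C3 carries hydrogen, C4, C2 and the carbonyl carbon, and the ketone group remains directly beside it. C4 keeps its hydrogen and is doubly bonded to N1. The chlorine atom stays on C2 throughout the step.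

A bond's progress is the share made of its change in Wiberg bond order from end to end of the path; the energies, electronic, in the gas phase, at B3LYP-D3(BJ)/def2-SVP, count from the complex of the two partners. The step has a barrier of 16.9 kcal/mol and a reaction energy of -32.6 kcal/mol. The saddle point has C4-C3 at 2.13 Å (bond order 0.32) and O7-C2 at 2.36 Å (bond order 0.21). At the saddle point the two forming bonds have come 27% of their way on the mean; its class, 1,461 steps computed alike, has a median of 26%, with eight of ten from 21% to 31%: this step lies inside that span. Of these steps the half with a reaction energy of -34.6 kcal/mol or under has its saddle points at a median of 24%, the other half at 29%: in this class the bonds have come less far at the saddle points of the more downhill steps; this step is of the less downhill half. From class to class: of the 87 classes computed alike, the third whose median reaction energies are the most downhill (-107.9 kcal/mol to -31.5 kcal/mol) has its classes' saddle points at a median of 27%, the middle third 39%, the third at the uphill end (-9.5 kcal/mol to +39.7 kcal/mol) 51%; this step's class, at -34.6 kcal/mol, is of the first third; for related steps textbooks know this direction, the more downhill the earlier the saddle point, as the Hammond postulate. Eight of ten or more of the steps of this step's class keep within 5 points of its median; allow for as much on a next step of the class; less far the more downhill that next step is. For steps of this kind the more reliable ωB97M-V/def2-TZVP puts the reaction energy about 10 kcal/mol lower than B3LYP-D3(BJ)/def2-SVP does, which would make it about -43 kcal/mol for this step. At ωB97M-V/def2-TZVP the median reaction energy for this step's class would be about -45 kcal/mol in place of -34.6 kcal/mol.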